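Notes to self on the fluorodiene plus acrylamide ring closure. What the forecaster could see: the drawn structures, the list of bonds that change, the level and the medium. What it could not see: any number of the calculation. The whole reaction is `F[C:8]([CH:7]=[CH2:3])=[CH2:5].CN(C)C(=O)[CH:6]=[CH2:2]>>CN(C)C(=O)[C@H:6]1[CH2:3][CH:7]=[C:8](F)[CH2:5][CH2:2]1`. For naming, partner A is `[CH2:3]=[CH:7][C:8](=[CH2:5])F`, which bears C3, C5, C7 and C8, and partner B is `[CH2:2]=[CH:6]C(=O)N(C)C`, which bears C2 and C6.

Reading the drawing. Two new bonds close a ring of six atoms: C3-C6 forms and C5-C2 forms. C3-C7 drops to a single bond, C8-C5 drops to a single bond, C6-C2 drops to a single bond, and C7-C8 rises to a double bond. Fluorine stands on C8, the dimethylamide group hangs on C6, and C2 is a plain methylene end. The transition state is endo, with partner A s-cis.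

Now the forecast. The forecaster reasoned that the amide group pulls electron density out of the alkene of partner B, but that it would do so more weakly than an ester or an aldehyde group. It thought the fluorine on C8 would neither help nor hurt much. The forecaster argued that the amide should put the larger share of the accepting orbital on C2. From that it expected C5-C2 to be the shorter of the two forming bonds at the saddle point, and it expected C3-C6 to be the longer one. The forecaster pictured a geometry roughly midway between the two sides, so it guessed a central transition state. For the barrier, the forecaster reasoned that the electronic cost with such a weakly activated partner should be moderate, and that bringing two molecules together should add an entropic penalty on top.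

Then the calculation, geometry before energy. As for the path, the path has a single stage. The saddle point shows lengths of 2.47 Å for C3-C6 and 2.09 Å for C5-C2 at the transition state. At the other end the calculation gives a C3-C6 distance of 1.55 Å at the product end of the path and a C5-C2 distance of 1.53 Å. A word on definitions before the next numbers: the bond orders are of Wiberg's kind, in the IAO basis and the charges are IAO charges, at B3LYP-D3(BJ)/def2-SVP. On how far each new bond has come, C3-C6 has covered 26% of the way to its product bond order at the transition state, and C5-C2 has covered 44% of the way to its product bond order. Averaged, the two forming bonds have made 35% of their change in bond order on average. On charge flow, partner A has given up 0.09 e of charge at the transition state.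

Energies need a convention: unless something else is named, an energy here is a free energy (low modes after Grimme, 1 M) at ωB97M-V/def2-TZVP on geometries from B3LYP-D3(BJ)/def2-SVP in the gas phase, and a barrier is counted from the separated molecules. The calculation gives a barrier of 31.8 kcal/mol in free energy (low modes after Grimme, 1 M) above the separated molecules at ωB97M-V/def2-TZVP//B3LYP-D3(BJ)/def2-SVP in the gas phase. For the whole reaction it gives a reaction energy of -30.1 kcal/mol in free energy (low modes after Grimme, 1 M) between the separate, relaxed molecules of the two sides at ωB97M-V/def2-TZVP//B3LYP-D3(BJ)/def2-SVP in the gas phase. To keep in mind how the functional and basis matter for this one saddle point: the same saddle point gives a barrier in free energy (low modes after Grimme, 1 M) above the separated molecules in the gas phase of 24.8 kcal/mol at B3LYP-D3(BJ)/def2-SVP, 31.1 kcal/mol at M06-2X/def2-TZVP, 28.6 kcal/mol at ωB97M-V/def2-SVP, 32.3 kcal/mol at ωB97X-D/def2-TZVP and 31.8 kcal/mol at ωB97M-V/def2-TZVP. The cost of bending the two partners is also worth noting: the electronic distortion energy of partner A at B3LYP-D3(BJ)/def2-SVP in the gas phase, 18.9 kcal/mol, is larger than that of partner B, 9.2 kcal/mol. Against that the calculation sets an electronic interaction energy of -17.2 kcal/mol between the two distorted partners at the transition state at B3LYP-D3(BJ)/def2-SVP in the gas phase.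

Verdicts, item by item. On the bond to the carbon that bears the amide: the blind forecast of 2.36 Å for C3-C6 at the transition state came out 0.11 Å too short, which counts as a hit. On the bond to the methylene end: the forecast of 2.14 Å for C5-C2 came out 0.05 Å too long, which counts as a hit. On the place of the saddle point along the path: the blind forecast that the transition state would be central does not hold: the transition state is early. On the height: the blind forecast of 29.5 kcal/mol for the barrier in free energy (low modes after Grimme, 1 M) above the separated molecules at ωB97M-V/def2-TZVP//B3LYP-D3(BJ)/def2-SVP in the gas phase came out 2.3 kcal/mol too low.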